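`N#Cc1cccc(-c2cccc(-[c:4]3[n:3][s:8][c:1](=O)[o:2]3)c2)c1`

C4-O2, S8-C1, C4-N3 and C1-O2 are the bonds to watch in `N#Cc1cccc(-c2cccc(-[c:4]3[n:3][s:8][c:1](=O)[o:2]3)c2)c1>>N#Cc1cccc(-c2cccc([C:4]#[N+:3][S-:8])c2)c1.O=[C:1]=[O:2]`. The step drawn here, read from left to right, is a loss of carbon dioxide from a 1,3,4-oxathiazol-2-one to a nitrile sulfide.

The starting material, `N#Cc1cccc(-c2cccc(-[c:4]3[n:3][s:8][c:1](=O)[o:2]3)c2)c1`, carries a five-membered heterocycle at the end of a biaryl. Going round that ring from the carbon that bears the aryl group, the atoms are C4, N3, S8, C1 and O2, and O2 closes back onto C4. C1 is a carbonyl carbon: it stands between S8 and O2 and holds an unlabelled oxygen as well. C4 is bonded to N3 and O2 in the ring, and its third partner is a benzene ring. That benzene ring has a second benzene ring in the meta position to C4, and this second ring has a cyano group meta to the link between the two rings. No atom of the heterocycle carries a hydrogen, and the drawing of the starting material has no formal charges.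

Two bonds break, C4-O2 and S8-C1. These two cuts divide the heterocycle into two pieces, one holding C1 and O2, the other C4, N3 and S8. C4-N3 rises to a triple bond, and C1-O2 rises to a double bond. No bond forms between atoms that were apart in the starting material, and no hydrogen moves.

The products are `N#Cc1cccc(-c2cccc([C:4]#[N+:3][S-:8])c2)c1` and `O=[C:1]=[O:2]`. In the first, C4 bears the aryl group and the triple bond to N3, N3 has a formal positive charge, and S8 is a terminal atom with a formal negative charge. In the second, C1 holds two double bonds to oxygen.

Gas phase, electronic energies, barriers from the reactant at its lowest located minimum; the geometries come from B3LYP-D3(BJ)/def2-SVP. 34.0 kcal/mol at B3LYP-D3(BJ)/def2-SVP, 41.6 kcal/mol at ωB97M-V/def2-TZVP: this step's barrier moves by +7.6 kcal/mol between the two. Eight of ten of the 97 steps of its class computed alike show a move between +6.5 kcal/mol and +8.0 kcal/mol, with a median of +7.5 kcal/mol: this step lies inside that span. A next step of this class computed alike: its barrier at B3LYP-D3(BJ)/def2-SVP plus the class's median, give or take 1.0 kcal/mol, is what to expect at ωB97M-V/def2-TZVP: it held in eight of ten or more of these steps. For this step too the sum came within the allowance: 41.5 kcal/mol, 0.1 kcal/mol from its barrier at ωB97M-V/def2-TZVP.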